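`CC(C)O/[C:2](=[CH:1]/[O:3][C:7](C)=O)[C:5](C)=[O:9]>>CC(C)O/[C:2]([CH:1]=[O:3])=[C:5](\C)[O:9][C:7](C)=O`

`C[C:7](=O)[O:3]/[CH:1]=[C:2](/CC#N)[C:5](C)=[O:9]>>C[C:7](=O)[O:9]/[C:5](C)=[C:2](/CC#N)[CH:1]=[O:3]`

The two reactions drawn here belong to one class: read from left to right, each is a 1,5-shift of an acyl group between the two oxygens of an enol ester of a 1,3-dicarbonyl compound.

The isopropoxy member and the cyanomethyl member share their whole reacting frame. Each starting molecule has a chain of five atoms: O3, C1, C2, C5, O9. C1 bears one hydrogen and the ester oxygen O3, and is double-bonded to C2. C5 is a ketone carbon with a methyl group and the carbonyl oxygen O9. C7 is the carbonyl carbon of the acetate on O3. In both reactions O9-C7 forms and O3-C7 breaks, which carries the acyl group from one end of the chain to the other. Along the chain, C1-O3 rises to a double bond, C5-C2 rises to a double bond, C2-C1 drops to a single bond and O9-C5 drops to a single bond. The one change between the members is the group on C2: an isopropoxy group, joined through its oxygen, or a cyanomethyl group, joined through its methylene carbon. C2 forms and breaks no bond as drawn, and stands next to C1 and C5, the carbons that hold O3 and O9. Each product has an aldehyde at C1, with O3 as its carbonyl oxygen, and an enol acetate at C5, where O9 bears the acyl group and C5 is double-bonded to C2.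

A barrier means, for both members, the height above the reactant at its lowest located minimum; all barriers here come from one level, B3LYP-D3(BJ)/def2-SVP, in the gas phase; at 1.0 kcal/mol or less a gap counts as too close to call; the geometries come from B3LYP-D3(BJ)/def2-SVP for both kinds of energy, the harmonic frequencies from the same level; the free energies are for 298.15 K, each molecule taken as an ideal gas at 1 atm.

The isopropoxy member's barrier stands at 16.2 kcal/mol and the cyanomethyl member's at 18.0 kcal/mol in electronic energy: the isopropoxy member has the lower barrier, by 1.8 kcal/mol.

For the isopropoxy member the barrier in free energy is 18.1 kcal/mol, for the cyanomethyl member it is 18.7 kcal/mol; with 0.6 kcal/mol between the two, the barriers are too close to call.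

The isopropoxy member's barrier moves by +1.9 kcal/mol from electronic energy to free energy, the cyanomethyl member's by +0.7 kcal/mol; taken as the cyanomethyl member's barrier less the isopropoxy member's, the gap is +1.8 kcal/mol in electronic energy and +0.6 kcal/mol in free energy, a move of 1.2 kcal/mol.

Over 311 counted pairs, made of 235 reactions of this class, 0.6 kcal/mol is the median size of a barrier's move and 0.4 kcal/mol that of a gap's; eight of ten gaps move by 0.7 kcal/mol or less; the order that is called in electronic energy, in 175 pairs, stands in free energy in 148, is turned round in none and is too close to call in 27; this pair is one of those counted.

With a further pair of the class in view, the gap in electronic energy carries over to free energy as it is, within 0.7 kcal/mol in eight cases of ten; a barrier by itself moves by 0.6 kcal/mol in the median, more than a gap (0.4 kcal/mol) but less than twice as far; none of these numbers says how accurate the harmonic treatment is.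

This pair's own move of the gap, 1.2 kcal/mol, lies beyond the 0.7 kcal/mol that covers eight cases of ten; the order of the two is called in electronic energy and too close to call in free energy.

How often such an estimate holds was counted on some computed cases of the class; for further cases it may hold less often.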